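`COC[CH2:6][OH:7].Brc1ccc([N:1]=[CH2:9])cc1`

The alcohol carries a methoxymethyl group on C6, the carbon that also bears H6 and the hydroxyl group O7-H7. The imine has N1 doubly bonded to the methylene end C9, and N1 also bears an aryl ring with a bromine atom opposite to it. The reaction as drawn is `COC[CH2:6][OH:7].Brc1ccc([N:1]=[CH2:9])cc1>>COC[CH:6]=[O:7].Brc1ccc([NH:1][CH3:9])cc1`. As drawn, from left to right, this step is an uncatalysed transfer of two hydrogens from an alcohol to an imine. H6-C9 forms, H7-N1 forms, H6-C6 breaks and O7-H7 breaks. C6-O7 rises to a double bond and C9-N1 drops to a single bond.

The forecaster pictured H7 moving to N1 as a proton and H6 moving to C9 as a hydride. From the structures one would expect the trade of a carbon-nitrogen double bond for a stronger carbon-oxygen double bond to run downhill. The forecaster assumed that the conjugation of the aryl ring with nitrogen would roughly cancel between imine and amine. The forecaster reasoned that a hydride would have to move between two carbon centres. It reasoned that the proton would go to a nitrogen made only weakly basic by the aryl ring. It judged that these two demands would set the barrier.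

Two questions come next: how high the barrier stands and where the step ends. Unless something else is named, barriers are counted from the separated molecules and given in electronic energy, in the gas phase, at ωB97M-V/def2-TZVP//B3LYP-D3(BJ)/def2-SVP. The calculation gives a barrier of 28.8 kcal/mol at ωB97M-V/def2-TZVP//B3LYP-D3(BJ)/def2-SVP in the gas phase, in electronic energy, above the separated molecules. The blind forecast of 32.0 kcal/mol for the barrier in electronic energy above the separated molecules at ωB97M-V/def2-TZVP//B3LYP-D3(BJ)/def2-SVP in the gas phase turned out 3.2 kcal/mol too high.

The next kind of energy gives a barrier of 26.3 kcal/mol at ωB97M-V/def2-TZVP//B3LYP-D3(BJ)/def2-SVP in the gas phase, in electronic energy with zero-point energy, above the separated molecules. The enthalpy of activation is the heat content of the saddle point minus that of the separated molecules, with zero-point and thermal energy included. The ladder continues with a barrier of 25.8 kcal/mol at ωB97M-V/def2-TZVP//B3LYP-D3(BJ)/def2-SVP in the gas phase, in enthalpy, above the separated molecules. Free energy comes next, with a barrier of 38.5 kcal/mol at ωB97M-V/def2-TZVP//B3LYP-D3(BJ)/def2-SVP in the gas phase, in free energy (harmonic, 1 atm), above the separated molecules. The treatment of the low modes then leads to a barrier of 39.9 kcal/mol at ωB97M-V/def2-TZVP//B3LYP-D3(BJ)/def2-SVP in the gas phase, in free energy (low modes after Grimme, 1 atm), above the separated molecules. A change of standard state leads to a barrier of 36.6 kcal/mol at ωB97M-V/def2-TZVP//B3LYP-D3(BJ)/def2-SVP in the gas phase, in free energy (harmonic, 1 M), above the separated molecules. The same change on the Grimme treatment gives a barrier of 38.0 kcal/mol at ωB97M-V/def2-TZVP//B3LYP-D3(BJ)/def2-SVP in the gas phase, in free energy (low modes after Grimme, 1 M), above the separated molecules.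

The path ends with a reaction energy of -11.1 kcal/mol at B3LYP-D3(BJ)/def2-SVP in the gas phase, in electronic energy, between the minima at the two ends of the path. The step shows a reaction energy of -11.1 kcal/mol at ωB97M-V/def2-TZVP//B3LYP-D3(BJ)/def2-SVP in the gas phase, in electronic energy, between the minima at the two ends of the path. The calculation also finds a reaction energy of -7.2 kcal/mol at ωB97M-V/def2-TZVP//B3LYP-D3(BJ)/def2-SVP in the gas phase, in electronic energy, between the separate, relaxed molecules of the two sides. The blind forecast of -7.0 kcal/mol for the reaction energy in electronic energy between the separate, relaxed molecules of the two sides at ωB97M-V/def2-TZVP//B3LYP-D3(BJ)/def2-SVP in the gas phase turned out 0.2 kcal/mol too high, which counts as a hit.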